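Which bonds change in the step `C/[N:2]=[CH:8]/[CH:9]=[CH:4]\[O:3][C:6](=O)c1ccncc1>>C[N:2](/[CH:8]=[CH:9]\[CH:4]=[O:3])[C:6](=O)c1ccncc1`, and what barrier does it have? The bond N2-C6 has to be made and the bond O3-C6 has to be broken. The step drawn here, read from left to right, is a 1,5-shift of an acyl group from oxygen to nitrogen. In the reactant, five atoms form an open chain from N2 through C8, C9 and C4 to O3. N2 is an imine nitrogen: it carries a methyl group and a double bond to C8. O3 is the oxygen of an enol ester: it joins C4, which stands in a double bond to C9, to the carbonyl carbon C6. C6 also bears a pyridine ring, attached at the ring carbon opposite the ring nitrogen. In the product, the new bond N2-C6 leaves N2 bearing the methyl group, C8 and C6, as the nitrogen of a tertiary amide. N2-C8 drops to a single bond and C8-C9 rises to a double bond. C9-C4 drops to a single bond and C4-O3 rises to a double bond, which gives an aldehyde group at the end of the chain. Electronic energies in the gas phase, barriers from the reactant at its lowest located minimum; both levels on geometries from B3LYP-D3(BJ)/def2-SVP. The barrier of this step: 14.2 kcal/mol at M06-2X/def2-TZVP; 13.0 kcal/mol at ωB97M-V/def2-TZVP; the move, -1.2 kcal/mol. Over 146 steps of the class, computed alike, that change has a median of -0.9 kcal/mol; its middle eight tenths run from -1.8 kcal/mol to -0.5 kcal/mol: this step lies inside that span. The barrier at ωB97M-V/def2-TZVP of a next step computed alike is estimated by its barrier at M06-2X/def2-TZVP with the class's median added, give or take 0.9 kcal/mol: it held in eight of ten or more of these steps. Left as it stands, this step's 14.2 kcal/mol at M06-2X/def2-TZVP lies 1.2 kcal/mol from its barrier at ωB97M-V/def2-TZVP; the class's median added gives a sum of 13.3 kcal/mol, 0.3 kcal/mol away: within the allowance. The 146 steps counted include this step.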